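The forecaster thought at once of the two oxygens at the ends of one conjugated chain. The step as drawn is `CC(C)(C)[C:6](/[CH:9]=[C:5](/C)[O:8][SiH3:7])=[O:1]>>CC(C)(C)/[C:6](=[CH:9]/[C:5](C)=[O:8])[O:1][SiH3:7]`. As drawn, from left to right, this step is a 1,5-shift of a silyl group between the two oxygens of a silyl enol ether of a 1,3-dicarbonyl compound.

What do the structures show? On the left, Si7 is bound to O8, O8 is bound to C5, and C5 carries a methyl group. C9 links C5 to C6, which carries a tert-butyl group and the carbonyl oxygen O1. On the right, the silyl group sits on O1. So the O1-Si7 bond forms and the O8-Si7 bond breaks. In the drawing, C5-O8 rises to a double bond, C6-C9 rises to a double bond, O1-C6 drops to a single bond and C9-C5 drops to a single bond.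

How would such a shift run? The forecaster pictured the silicon bridging both oxygens at the saddle point. It reasoned that both oxygens would be partly bonded to the silicon there. It judged that no bond would need to break completely before the new one could form.

How high should the barrier be? The forecaster reasoned that a shift of this kind should cost less than a simple cleavage of a silicon-oxygen bond. The small, unsubstituted silyl group should expand its coordination readily, and that too should keep the barrier down.

Where should the transition state stand, and how long should its two silicon-oxygen bonds be? The forecaster argued that the methyl on C5 and the tert-butyl on C6 would leave the two ends nearly equivalent electronically. It reasoned that the rearrangement should be near-symmetric and close to thermoneutral. The transition state was expected to lie close to the midpoint. Both silicon-oxygen bonds were expected to stretch beyond a normal single bond, and both should still be short of broken.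

What stands at the top of the path in the calculation? The transition state has a single imaginary frequency of 261i cm-1. O1-Si7 makes up 49% of the stretching of the two forming and breaking bonds in the imaginary mode, and O8-Si7 makes up 51% of the stretching of the two forming and breaking bonds in the imaginary mode.

And the two distances? The new silicon-oxygen bond has an O1-Si7 distance of 1.72 Å at the product end of the path and an O1-Si7 distance of 1.89 Å at the transition state. The forecast of 1.93 Å for O1-Si7 came out 0.04 Å too long, which counts as a hit. Turning to the old bond, the optimised structure has an O8-Si7 distance of 1.72 Å at the reactant end of the path and an O8-Si7 distance of 1.90 Å at the transition state. The forecast of 1.88 Å for O8-Si7 came out 0.02 Å too short, which counts as a hit.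

What do the atoms and the chain look like at that point? Bond orders are Wiberg bond orders in the IAO basis and charges are IAO charges, at B3LYP-D3(BJ)/def2-SVP. The oxygen that gives up the silyl group has a charge of -0.53 e on O8 at the reactant end of the path and a charge of -0.47 e on O8 at the transition state. The oxygen that receives it has a charge of -0.44 e on O1 at the reactant end of the path and a charge of -0.46 e on O1 at the transition state. The silicon itself has a charge of 0.87 e on Si7 at the reactant end of the path and a charge of 0.85 e on Si7 at the transition state. Among the carbons, the saddle point has a C6-C9 bond order of 1.35 and a C9-C5 bond order of 1.36. The two carbon-oxygen bonds come with a C5-O8 bond order of 1.39 and an O1-C6 bond order of 1.40.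

How far have the two bonds to silicon come? The computed structure carries an O1-Si7 bond order of 0.48 and an O8-Si7 bond order of 0.47. O1-Si7 has made 60% of its change in bond order, and O8-Si7 has made 41% of its change in bond order. On average the two forming and breaking bonds stand at 51% of their change in bond order. The blind forecast that the transition state would be central holds: the transition state is central.

That leaves the energy. Barriers are counted from the reactant at its lowest located minimum; unless something else is named they are given in electronic energy, in the gas phase, at ωB97M-V/def2-TZVP//B3LYP-D3(BJ)/def2-SVP. The balance of the whole step is a -0.2 kcal/mol reaction energy in electronic energy between the separate, relaxed molecules of the two sides at ωB97M-V/def2-TZVP//B3LYP-D3(BJ)/def2-SVP in the gas phase. The climb to the transition state comes out as a barrier of 5.4 kcal/mol in electronic energy above the reactant at its lowest located minimum at ωB97M-V/def2-TZVP//B3LYP-D3(BJ)/def2-SVP in the gas phase. The blind forecast of 14.0 kcal/mol for the barrier in electronic energy above the reactant at its lowest located minimum at ωB97M-V/def2-TZVP//B3LYP-D3(BJ)/def2-SVP in the gas phase came out 8.6 kcal/mol too high.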